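`[BH3-:1][NH3+:7].COC[C:6](c1ccc(F)cc1)=[O:9]`

From the drawing: C6 is a carbonyl carbon double-bonded to O9, with a para-fluorophenyl ring on one side and a methoxymethyl group on the other, and in the partner B1 carries H1 while N7 carries H7. The whole step as drawn: `[BH3-:1][NH3+:7].COC[C:6](c1ccc(F)cc1)=[O:9]>>[BH2:1][NH2:7].COC[C@@H:6](c1ccc(F)cc1)[OH:9]`. As drawn, from left to right, this step is a transfer of two hydrogens from an amine borane to a carbonyl group. Bookkeeping for the drawn bonds: B1-H1 and H7-N7 break, H1-C6 and H7-O9 form, and C6-O9 drops to a single bond.

What should this cost? The forecaster reasoned that the borane partner would have to sacrifice a strong boron-hydrogen bond at the saddle point. It also expected forced bending at boron and nitrogen to add to the cost. A ketone carbon was thought by the forecaster to be less electrophilic than an aldehyde carbon, and that should push the barrier up further. On the energy balance, the forecaster reasoned that swapping the carbonyl for new carbon-hydrogen and oxygen-hydrogen bonds should pay strongly. It expected the boron-nitrogen bond to gain partial double-bond character and return part of the cost of the two broken bonds. Lost aryl conjugation should trim the result, and the forecaster concluded that the step would run clearly downhill.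

Now the height of the saddle point. Energies are given in electronic energy at ωB97M-V/def2-TZVP//B3LYP-D3(BJ)/def2-SVP in the gas phase, unless something else is named, and a barrier is counted from the separated molecules. The calculation gives a 6.9 kcal/mol barrier in electronic energy above the separated molecules at ωB97M-V/def2-TZVP//B3LYP-D3(BJ)/def2-SVP in the gas phase. On the height, the blind forecast of 24.0 kcal/mol for the barrier in electronic energy above the separated molecules at ωB97M-V/def2-TZVP//B3LYP-D3(BJ)/def2-SVP in the gas phase was 17.1 kcal/mol too high.

Next, the kinds of energy, one rung at a time. Adding zero-point energy brings a 5.6 kcal/mol barrier in electronic energy with zero-point energy above the separated molecules at ωB97M-V/def2-TZVP//B3LYP-D3(BJ)/def2-SVP in the gas phase. The enthalpy rung shows a 4.8 kcal/mol barrier in enthalpy above the separated molecules at ωB97M-V/def2-TZVP//B3LYP-D3(BJ)/def2-SVP in the gas phase. Harmonic free energy comes out as a 16.3 kcal/mol barrier in free energy (harmonic, 1 atm) above the separated molecules at ωB97M-V/def2-TZVP//B3LYP-D3(BJ)/def2-SVP in the gas phase. The treatment of low modes after Grimme places each vibration's entropy between that of a harmonic oscillator and that of a free rotor, nearer the rotor the softer the vibration, and keeps zero-point energy and enthalpy harmonic. With that treatment the entry is a 17.2 kcal/mol barrier in free energy (low modes after Grimme, 1 atm) above the separated molecules at ωB97M-V/def2-TZVP//B3LYP-D3(BJ)/def2-SVP in the gas phase. Switching the standard state gives a 14.5 kcal/mol barrier in free energy (harmonic, 1 M) above the separated molecules at ωB97M-V/def2-TZVP//B3LYP-D3(BJ)/def2-SVP in the gas phase. The same switch with the low-mode treatment gives a 15.3 kcal/mol barrier in free energy (low modes after Grimme, 1 M) above the separated molecules at ωB97M-V/def2-TZVP//B3LYP-D3(BJ)/def2-SVP in the gas phase.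

Then the starting point of the count. Starting from the complex, the saddle point stands at a 16.4 kcal/mol barrier in electronic energy above the complex of the two partners at ωB97M-V/def2-TZVP//B3LYP-D3(BJ)/def2-SVP in the gas phase. The free-energy entry from that same complex is a 16.2 kcal/mol barrier in free energy (harmonic, 1 atm) above the complex of the two partners at ωB97M-V/def2-TZVP//B3LYP-D3(BJ)/def2-SVP in the gas phase. With low modes treated as above, the entry is a 15.5 kcal/mol barrier in free energy (low modes after Grimme, 1 atm) above the complex of the two partners at ωB97M-V/def2-TZVP//B3LYP-D3(BJ)/def2-SVP in the gas phase.

Last, where the step leads. The path has a reaction energy in electronic energy between the minima at the two ends of the path at B3LYP-D3(BJ)/def2-SVP in the gas phase that comes to -12.6 kcal/mol. The path also has a reaction energy in electronic energy between the minima at the two ends of the path at ωB97M-V/def2-TZVP//B3LYP-D3(BJ)/def2-SVP in the gas phase that comes to -16.2 kcal/mol. The two sides show a reaction energy in electronic energy between the separate, relaxed molecules of the two sides at ωB97M-V/def2-TZVP//B3LYP-D3(BJ)/def2-SVP in the gas phase that comes to -20.8 kcal/mol. The blind forecast of -20.0 kcal/mol for the reaction energy in electronic energy between the separate, relaxed molecules of the two sides at ωB97M-V/def2-TZVP//B3LYP-D3(BJ)/def2-SVP in the gas phase was 0.8 kcal/mol too high, which counts as a hit.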